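Two bonds have to change in `N([C@H]1[C@H]2SCC(=C([C:5](=O)[O-:9])N2C1=O)Cc1ccccc1)C(CC#N)=O.C[CH2:7][Br:8]>>C(C(=O)N[C@@H]1C(N2[C@@H]1SCC(=C2[C:5](=O)[O:9][CH2:7]C)Cc1ccccc1)=O)C#N.[Br-:8]`: O9-C7 forms and C7-Br8 breaks. I read the atoms. C5 is the carboxylate carbon of the substrate, and O9 is its oxygen with the formal negative charge. C7 is the methylene carbon of the bromoethane, bonded to a methyl group and to Br8. The substrate also holds a four-membered ring fused to a six-membered ring with sulfur in it. I leave those rings aside. In the product O9 sits between C5 and C7, and Br8 stands alone as bromide. In kind, the step is a halide displacement at carbon by a carboxylate.

That fixes the step. Now the height. One saddle point can carry several numbers. How high is it in bare electronic energy, where does it stand in free energy, and from which zero do I count? I settle the convention before I quote anything: the measure is gas-phase electronic energy, from the separate molecules, if nothing else is said. Both geometries and energies were produced by a neural network potential named OrbMol v2. I begin with the bare number. For this step the computation yields a barrier that comes to 5.3 kcal/mol in electronic energy above the separated molecules. The path was followed from a single starting conformer.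

Now the kind of energy. I go straight to free energy. Low modes after Grimme means that each vibration's entropy lies between that of a harmonic oscillator and that of a free rotor, the softer vibrations lying closer to the rotor, while zero-point energy and enthalpy stay harmonic. In free energy (1 atm, 298 K, Grimme's treatment of low modes), the barrier from the separate molecules is 12.7 kcal/mol above its value in electronic energy. In my notes the step now carries a barrier that comes to 18.0 kcal/mol in free energy above the separated molecules.

Now the zero. Two partners offer two counts: the separated molecules, or the minimum they form as a pair. How far apart do those two zeros lie? Counting from the two partners' complex instead of the separated molecules puts 12.2 kcal/mol on the electronic barrier. I note a barrier that comes to 17.5 kcal/mol in electronic energy above the two partners' complex. The free-energy counterpart is a barrier that comes to 17.6 kcal/mol in free energy above the two partners' complex. The potential was built to copy ωB97M-V with def2-TZVPD.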